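Bonds to make and break in `C[C:8](=O)[N:7](C)/[C:6](C)=[N:3]/c1cc(F)cc(F)c1>>C[C:8](=O)[N:3](c1cc(F)cc(F)c1)/[C:6](C)=[N:7]/C`: C8-N3 has to form and C8-N7 has to break. The step drawn here, read from left to right, is a 1,3-shift of an acyl group between the two nitrogens of an amidine.

Reactant. C6 is the central carbon of the amidine, and it carries three things: a methyl group, a double bond to N3 and a single bond to N7. N7 has three single bonds, to C6, to a methyl group and to C8. C8 is the carbonyl carbon of an acetyl group, with a methyl group and a doubly bonded oxygen beside its bond to N7. N3 has two neighbours: C6 and a carbon of a phenyl ring. That ring has two fluorines, each meta to N3. Neither nitrogen bears a hydrogen, and every atom in the drawing is formally neutral. The six-membered ring is the one ring in the molecule, and all of its bonds are the same on both sides of the arrow.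

Four bonds change in this step: one forms, one breaks and two change order. Besides the two bonds named at the start, N7-C6 rises to a double bond and C6-N3 drops to a single bond.

Product. It is an isomer of the reactant. The acetyl group now stands on N3, which bears C6, C8 and the difluorophenyl ring. N7 now bears its methyl group and the double bond to C6. C6 keeps its methyl group, and C8 keeps its methyl group and its oxygen.

Gas phase, electronic energies, barriers from the reactant at its lowest located minimum; the geometries come from B3LYP-D3(BJ)/def2-SVP. From B3LYP-D3(BJ)/def2-SVP to ωB97M-V/def2-TZVP this step's barrier goes from 30.3 kcal/mol to 31.8 kcal/mol: by +1.5 kcal/mol. Of its class 51 steps are computed alike: for them that move has a median of +1.4 kcal/mol, and eight of ten lie between +0.8 kcal/mol and +2.0 kcal/mol: this step lies inside that span. What to allow for on a next step of this class computed alike: 0.6 kcal/mol around the barrier at B3LYP-D3(BJ)/def2-SVP with the class's median added, as in eight of ten or more of these steps. For this step the sum is 31.7 kcal/mol and the barrier at ωB97M-V/def2-TZVP 31.8 kcal/mol: 0.1 kcal/mol apart, within the allowance; with nothing added the two barriers lie 1.5 kcal/mol apart; this step is itself among the 51 steps counted.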